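At the reactant end of the path every bond still stands as drawn, and the step reads `Fc1ccccc1[C:5]1=[CH:3][CH2:10][CH:7]=[CH:2][CH2:9]1>>Fc1ccccc1-[c:5]1[cH:3][cH:10][cH:7][cH:2][cH:9]1.[H][H]`. As drawn, from left to right, this step is a loss of dihydrogen from a cyclohexa-1,4-diene to an arene. The starting material, `Fc1ccccc1[C:5]1=[CH:3][CH2:10][CH:7]=[CH:2][CH2:9]1`, is a diene whose ring holds six carbon atoms. Going round that ring from the substituted carbon, the atoms run C5, C3, C10, C7, C2, C9 and back to C5. Two of the ring bonds are drawn double, C3-C5 and C2-C7, and the two carbons that carry two hydrogens each are C9 and C10. These two methylene carbons lie across the ring from each other, three ring bonds apart in either direction. C10 stands between the alkene carbons C3 and C7, each of which bears one hydrogen. C9 stands between C2, which also bears one hydrogen, and C5, which bears an aryl group in place of a hydrogen. That aryl group is a phenyl ring with a fluorine atom on the carbon next to the point of attachment, the ortho position. The aryl group sits directly on the reacting atom C5 and next to the methylene carbon C9, whereas the carbons beside the methylene carbon C10 carry hydrogen alone.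

Read from left to right, one hydrogen leaves each methylene carbon: H10 comes from C10 and H9 comes from C9. The H10-C10 bond breaks, the C9-H9 bond breaks, and the new bond H10-H9 forms, giving dihydrogen, `[H][H]`. Each methylene carbon keeps its other hydrogen. That makes one bond formed and two broken, all in the same step. The remaining changes lie in the ring itself. C10-C3, C10-C7, C5-C9 and C9-C2, drawn single in the diene, gain double-bond character, while C3-C5 and C2-C7 lose double-bond character, until all six ring bonds are those of an arene ring. The product is `Fc1ccccc1-[c:5]1[cH:3][cH:10][cH:7][cH:2][cH:9]1`, a fluorobiphenyl, in which C5 still carries the fluorophenyl group. The question left is how far the three bonds that form and break have come when the path passes its saddle point.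

Counted from the minimum at the reactant end of the path, the energies are electronic, at B3LYP-D3(BJ)/def2-SVP in the gas phase; how far a bond has come is measured by the share made of its change in Wiberg bond order from end to end of the path. 45.9 kcal/mol up to the saddle point, -3.1 kcal/mol from end to end of the path. The saddle point in numbers: H10-H9 1.03 Å (bond order 0.43), H10-C10 1.51 Å (bond order 0.45) and C9-H9 1.50 Å (bond order 0.46). The 45 steps of its class, computed alike, have a median of 47% for how far the three forming and breaking bonds have come at the saddle point, and eight of ten lie between 46% and 48%; here it is 48% on the mean: this step lies at the upper edge of that span. Of these steps the half with a reaction energy of -3.4 kcal/mol or under has its saddle points at a median of 46%, the other half at 48%: in this class the bonds have come less far at the saddle points of the more downhill steps; this step is of the less downhill half. Beside two other classes computed alike, from the most downhill on, each with its median reaction energy and the median of how far the bonds have come at its saddle points: 166 steps of the kind a 1,3-dipolar cycloaddition of a nitrile ylide to an alkene: -61.9 kcal/mol, 23%; 53 steps of the kind a [2+2] cycloaddition of a ketene with an alkene to a cyclobutanone: -28.4 kcal/mol, 41%; this step's own class, 45 steps: -3.4 kcal/mol, 47%. At the more reliable ωB97M-V/def2-TZVP the median reaction energy for the 1,3-dipolar cycloaddition of a nitrile ylide to an alkene would be about -70 kcal/mol in place of -61.9 kcal/mol.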